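`C/[N:2]=[CH:5]/[O:4][C:6](=O)c1ccccc1`

N2 carries a methyl group and is double-bonded to C5, a carbon with one hydrogen. C5 also holds O4, and O4 holds C6, the carbonyl carbon of a benzoyl group, with the phenyl ring sitting on C6. The step as drawn: `C/[N:2]=[CH:5]/[O:4][C:6](=O)c1ccccc1>>C[N:2]([CH:5]=[O:4])[C:6](=O)c1ccccc1`. The step drawn here, read from left to right, is a Mumm rearrangement.

Reading the two sides, N2-C6 forms and O4-C6 breaks, so the benzoyl group ends up on nitrogen. C5-O4 rises to a double bond and C5-N2 drops to a single bond.

What would one expect from the structures alone? The forecaster reasoned that the nitrogen lone pair would already lie on the same side as the benzoyl carbon. The forecaster pictured C6 turning roughly tetrahedral with N2 bonding and O4 departing at once. The phenyl ring on C6 should help only weakly, and the methyl on N2 should make the nitrogen a somewhat better nucleophile. The forecaster reasoned that the polarized transition state would lack any solvent to stabilize it. For the energy of the whole step, the forecaster reasoned that the step should run clearly downhill. The forecaster judged a carbonyl to be worth more than an imine, and it thought the two acyl groups on nitrogen would share the lone pair comfortably.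

So how high is the saddle point? Barriers are counted from the reactant at its lowest located minimum; unless something else is named they are given in electronic energy, in the gas phase, at ωB97M-V/def2-TZVP//B3LYP-D3(BJ)/def2-SVP. The calculation arrives at a 24.5 kcal/mol barrier in electronic energy above the reactant at its lowest located minimum at ωB97M-V/def2-TZVP//B3LYP-D3(BJ)/def2-SVP in the gas phase. Concerning the climb, the blind forecast of 30.0 kcal/mol for the barrier in electronic energy above the reactant at its lowest located minimum at ωB97M-V/def2-TZVP//B3LYP-D3(BJ)/def2-SVP in the gas phase lies 5.5 kcal/mol over the calculated value.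

Same geometries now, other levels. On the geometries optimised at B3LYP-D3(BJ)/def2-SVP, the saddle point's and those of the minima on both sides, the barrier in electronic energy above the reactant at its lowest located minimum in the gas phase comes to 22.7 kcal/mol at B3LYP-D3(BJ)/def2-SVP, 24.4 kcal/mol at B3LYP/6-31G(d), 27.0 kcal/mol at M06-2X/6-311+G(d,p), 28.0 kcal/mol at M06-2X/6-31G(d) and 24.5 kcal/mol at ωB97M-V/def2-TZVP. Taken one at a time, going from B3LYP-D3(BJ)/def2-SVP to B3LYP/6-31G(d)//B3LYP-D3(BJ)/def2-SVP, in electronic energy in the gas phase, raises the barrier, counted from the reactant at its lowest located minimum, by 1.7 kcal/mol. Likewise, going from B3LYP-D3(BJ)/def2-SVP to M06-2X/6-311+G(d,p)//B3LYP-D3(BJ)/def2-SVP, in electronic energy in the gas phase, raises the barrier, counted from the reactant at its lowest located minimum, by 4.3 kcal/mol. In the same way, going from B3LYP-D3(BJ)/def2-SVP to M06-2X/6-31G(d)//B3LYP-D3(BJ)/def2-SVP, in electronic energy in the gas phase, raises the barrier, counted from the reactant at its lowest located minimum, by 5.3 kcal/mol.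

Where does the step lead? The path ends on a reaction energy in electronic energy between the minima at the two ends of the path at ωB97M-V/def2-TZVP//B3LYP-D3(BJ)/def2-SVP in the gas phase that comes to -15.1 kcal/mol. Next stands a reaction energy in electronic energy between the minima at the two ends of the path at B3LYP-D3(BJ)/def2-SVP in the gas phase that comes to -17.2 kcal/mol. Last comes a reaction energy in electronic energy between the separate, relaxed molecules of the two sides at ωB97M-V/def2-TZVP//B3LYP-D3(BJ)/def2-SVP in the gas phase that comes to -18.0 kcal/mol. The blind forecast of -20.0 kcal/mol for the reaction energy in electronic energy between the separate, relaxed molecules of the two sides at ωB97M-V/def2-TZVP//B3LYP-D3(BJ)/def2-SVP in the gas phase lies 2.0 kcal/mol under the calculated value and counts as a hit.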